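`CCC(=O)[N-:2][N+:4](C)=[CH2:5].COC[C:1]#[CH:6]`

The formal negative charge stands on N2, which also bears the propanoyl group. N2 is joined to N4, which bears a methyl group and the formal positive charge and is double-bonded to the methylene end C5. In the other molecule the triple bond runs between C6, the terminal carbon with its hydrogen, and C1, which bears the methoxymethyl group. The reaction as drawn is `CCC(=O)[N-:2][N+:4](C)=[CH2:5].COC[C:1]#[CH:6]>>CCC(=O)[N:2]1[N:4](C)[CH2:5][CH:6]=[C:1]1COC`. As drawn, from left to right, this step is a 1,3-dipolar cycloaddition of an azomethine imine to an alkyne. C5-C6 and N2-C1 form in this step. C5-N4 drops to a single bond, and C6-C1 remains as the ring double bond. The product holds a five-membered ring.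

From the structures alone, the forecaster reasoned that the acyl group on N2 would spread the negative charge into the carbonyl and make this molecule less reactive. It reasoned that part of this stabilization would have to be paid back at the transition state. The ether group should activate the alkyne only weakly, so the barrier was expected to exceed that of a strongly activated partner. For the overall change, the forecaster reasoned that two pi bonds would give way to two sigma bonds. The loss of charge separation should add to the driving force, and the loss of amide-type delocalization should offset part of it.

The setting, unless another is named: electronic energy, ωB97M-V/def2-TZVP//B3LYP-D3(BJ)/def2-SVP, the gas phase, with a barrier measured from the separated molecules. The calculation arrives at a barrier that comes to 11.6 kcal/mol above the separated molecules, in electronic energy at ωB97M-V/def2-TZVP//B3LYP-D3(BJ)/def2-SVP in the gas phase. The blind forecast of 18.0 kcal/mol for the barrier in electronic energy above the separated molecules at ωB97M-V/def2-TZVP//B3LYP-D3(BJ)/def2-SVP in the gas phase lies 6.4 kcal/mol over the calculated value.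

Zero-point energy is the first term to enter: going from electronic energy to electronic energy with zero-point energy at B3LYP-D3(BJ)/def2-SVP in the gas phase moves the barrier, counted from the separated molecules, by 0.9 kcal/mol: the two values count as about the same. With it, the saddle point stands at a barrier that comes to 12.5 kcal/mol above the separated molecules, in electronic energy with zero-point energy at ωB97M-V/def2-TZVP//B3LYP-D3(BJ)/def2-SVP in the gas phase. The enthalpy of activation is the enthalpy difference between the saddle point and the starting point, with zero-point and thermal terms included in the electronic energy. This kind of energy gives a barrier that comes to 12.2 kcal/mol above the separated molecules, in enthalpy at ωB97M-V/def2-TZVP//B3LYP-D3(BJ)/def2-SVP in the gas phase. Free energy is a different matter: going from electronic energy to free energy (harmonic, 1 atm) at B3LYP-D3(BJ)/def2-SVP in the gas phase raises the barrier, counted from the separated molecules, by 14.0 kcal/mol. The corresponding value is a barrier that comes to 25.6 kcal/mol above the separated molecules, in free energy (harmonic, 1 atm) at ωB97M-V/def2-TZVP//B3LYP-D3(BJ)/def2-SVP in the gas phase. The treatment of low modes leads to a barrier that comes to 26.0 kcal/mol above the separated molecules, in free energy (low modes after Grimme, 1 atm) at ωB97M-V/def2-TZVP//B3LYP-D3(BJ)/def2-SVP in the gas phase. A change of standard state gives a barrier that comes to 23.7 kcal/mol above the separated molecules, in free energy (harmonic, 1 M) at ωB97M-V/def2-TZVP//B3LYP-D3(BJ)/def2-SVP in the gas phase. With the low modes treated as before, the same change gives a barrier that comes to 24.1 kcal/mol above the separated molecules, in free energy (low modes after Grimme, 1 M) at ωB97M-V/def2-TZVP//B3LYP-D3(BJ)/def2-SVP in the gas phase.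

The count may also start at the complex that the two molecules form. From that zero the calculation places a barrier that comes to 12.7 kcal/mol above the complex of the two partners, in electronic energy at ωB97M-V/def2-TZVP//B3LYP-D3(BJ)/def2-SVP in the gas phase. The same zero gives a barrier that comes to 15.1 kcal/mol above the complex of the two partners, in free energy (low modes after Grimme, 1 atm) at ωB97M-V/def2-TZVP//B3LYP-D3(BJ)/def2-SVP in the gas phase. Counted from the complex of the two partners the barrier in electronic energy at B3LYP-D3(BJ)/def2-SVP in the gas phase is 2.9 kcal/mol higher than counted from the separated molecules. One caution: in a basis of this size each partner borrows the other's basis functions once the two are close, which lowers the complex and the transition state by a few kcal/mol against the separated molecules (basis-set superposition).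

The step leads to the ring. The path has a -57.1 kcal/mol reaction energy between the minima at the two ends of the path, in electronic energy at ωB97M-V/def2-TZVP//B3LYP-D3(BJ)/def2-SVP in the gas phase. The same path has a -56.6 kcal/mol reaction energy between the minima at the two ends of the path, in electronic energy at B3LYP-D3(BJ)/def2-SVP in the gas phase. The step has a -65.4 kcal/mol reaction energy between the separate, relaxed molecules of the two sides, in electronic energy at ωB97M-V/def2-TZVP//B3LYP-D3(BJ)/def2-SVP in the gas phase. The blind forecast of -46.0 kcal/mol for the reaction energy in electronic energy between the separate, relaxed molecules of the two sides at ωB97M-V/def2-TZVP//B3LYP-D3(BJ)/def2-SVP in the gas phase lies 19.4 kcal/mol over the calculated value.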